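Question: in the step `CS[C:7](=[S:9])[O:2][CH2:1][CH2:8]C(F)(F)F>>CS[C:7]([SH:9])=[O:2].FC(F)(F)[CH:8]=[CH2:1]`, which bonds change, what does the saddle point look like, and how high is its barrier?

Answer: H8-S9 forms, and H8-C8 and C1-O2 break. Three bonds change order as drawn: C8-C1 rises to a double bond, O2-C7 rises to a double bond, and C7-S9 drops to a single bond.

The drawn reactant shows where these bonds lie. In `CS[C:7](=[S:9])[O:2][CH2:1][CH2:8]C(F)(F)F`, C7 carries three groups: the methylsulfanyl group, S9 as a doubly bonded sulfur, and O2. O2 links C7 to C1, a methylene carbon, and C1 is joined to C8. C8 carries the trifluoromethyl group and two hydrogens, one of which is H8. S9, C7, O2, C1, C8 and H8 are thus six atoms in a row, with a sulfur at one end and a hydrogen at the other.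

H8 passes from C8 to S9, and the chain opens at O2. At the saddle point the reacting atoms form a ring of six atoms: S9 to C7, C7 to O2, O2 to C1, C1 to C8, C8 to H8, and H8 back to S9. The six bonds of that ring are the six bonds that change in this step.

The bookkeeping closes atom by atom. C8 gives up H8 and C1 gives up O2, and these two carbons end up joined by a double bond. O2, freed from C1, ends up doubly bonded to C7. S9, now singly bonded to C7, holds the former H8.

One molecule becomes two. One product is `CS[C:7](=[O:2])[SH:9]`, in which C7 bears the methylsulfanyl group, O2 as a doubly bonded oxygen, and S9 with the former H8 on it. The other is `[CH2:1]=[CH:8]C(F)(F)F`, an alkene with the trifluoromethyl group on C8 and a methylene end at C1. The methylsulfanyl group and the trifluoromethyl group keep all their bonds in this step.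

No structure was relaxed in a solvent: each number there rests on single points at the gas-phase geometries and is set against the gas phase; energies are electronic, at B3LYP-D3(BJ)/def2-SVP, the barrier counted from the minimum at the reactant end of the path; 0.5 kcal/mol or less counts as about the same. For this step the calculation finds a barrier of 40.4 kcal/mol in the gas phase. For acetonitrile, the conductor-like model lowers the barrier by 0.9 kcal/mol; SMD lowers it by 0.6 kcal/mol. For toluene, the conductor-like model lowers the barrier by 0.5 kcal/mol; SMD lowers it by 0.1 kcal/mol: both count as about the same as in the gas phase. Between the two solvents in the conductor-like model the barrier differs by 0.4 kcal/mol, which counts as about the same. By charge is meant the IAO charge. The named atoms are the chain as drawn from S9 through C7 and O2 to C1 and C8, with H8 on C8: H8-S9 forms, H8-C8 and C1-O2 break, C8-C1 and O2-C7 rise to double bonds, and C7-S9 drops to a single bond. Signs aside, the named atoms bear 0.19 e more charge at the transition state than at the reactant end of the path. In every 100 steps computed alike whose named atoms bear over 0.10 e more charge, signs aside, at the transition state, acetonitrile in the conductor-like model lowers the barrier in 64, raises it in 16 and leaves it about the same in 20: this step belongs to the 64 with the lower barrier; in SMD acetonitrile lowers this step's barrier.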